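Start with what the forecaster could see, and what it could not. It had the structures, the bonds that change, the level, the medium and the questions to answer; it saw no number of the calculation. You get the same drawing: `CO[CH:1]=[C:4]=O.CC(C)(C)OC[CH:6]=[O:5]>>CO[C@H:1]1[C:4](=O)[O:5][C@H:6]1COC(C)(C)C`. The step drawn here, read from left to right, is a [2+2] cycloaddition of a ketene with a carbonyl compound to a beta-lactone. Partner A is `CO[CH:1]=[C:4]=O`, which bears C1 and C4, and partner B is `CC(C)(C)OC[CH:6]=[O:5]`, which bears O5 and C6.

Read the left side of the drawing. In partner A, C1 carries a methoxy group and a hydrogen and is double-bonded to C4, and C4 is double-bonded to its oxygen. In partner B, C6 carries a hydrogen and the tert-butoxymethyl chain and is double-bonded to O5. Now the right side. Two bonds form, C1-C6 and C4-O5. C1-C4 drops to a single bond, and C6-O5 drops to a single bond. C4 keeps its carbonyl oxygen. The product carries a four-membered ring.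

What does the drawing leave open? It gives you no length at the transition state, no height for the barrier and no position on the path. Those are today's questions, so follow the forecaster through them.

The forecaster reasoned that C4 should be the electrophilic site and O5 the nucleophile. It thought that C4-O5 should therefore be short at the transition state, and it expected C1-C6 to remain long. The forecaster pictured the ketene as twisted and bent at the transition state. It expected that bending to cost energy, and it expected the methoxy group on C1 to reduce the cost somewhat. It guessed a figure for the barrier above the complex. The forecaster concluded that the transition state would be central, since C4-O5 would be fairly formed and the ketene already bent.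

Now open the calculation, and take the geometry before anything else. The optimised structure has a C1-C6 distance of 2.33 Å at the transition state. The forecast of 2.30 Å for C1-C6 is 0.03 Å shorter than the calculated value and counts as a hit. The other new contact comes next, with a C4-O5 distance of 1.97 Å. The forecast of 1.80 Å for C4-O5 is 0.17 Å shorter than the calculated value. For scale, the path ends with a C1-C6 distance of 1.56 Å at the product end of the path and a C4-O5 distance of 1.37 Å.

Lengths are one measure; electrons give you another. The bond orders are of Wiberg's kind, in the IAO basis and the charges are IAO charges, at B3LYP-D3(BJ)/def2-SVP. The two new bonds stand at a C1-C6 bond order of 0.22 at the transition state and a C4-O5 bond order of 0.29. The two drawn double bonds show a C1-C4 bond order of 1.39 and a C6-O5 bond order of 1.50. How far is that along the way? C1-C6 has made 23% of its change in bond order, and C4-O5 has made 28% of its change in bond order. On average the two forming bonds stand at 25% of their change in bond order. The step shows a synchronicity of 0.90 at the transition state, and the path has a single stage. Where on the path, then, does the transition state stand? The blind forecast that the transition state would be central does not hold: this is an early transition state.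

What does all this cost in energy? Energies are given in free energy (harmonic, 1 M) at ωB97M-V/def2-TZVP//B3LYP-D3(BJ)/def2-SVP in the gas phase, unless something else is named, and a barrier is counted from the complex of the two partners. Begin with the orbitals of the partners as they arrive. Partner A has the HOMO of partner A at -5.7 eV at B3LYP-D3(BJ)/def2-SVP and the LUMO of partner A at -1.7 eV at B3LYP-D3(BJ)/def2-SVP. Partner B has the HOMO of partner B at -7.1 eV at B3LYP-D3(BJ)/def2-SVP and the LUMO of partner B at -0.8 eV at B3LYP-D3(BJ)/def2-SVP. The gap from the HOMO of partner B to the LUMO of partner A at B3LYP-D3(BJ)/def2-SVP, 5.3 eV, is larger than the gap from the HOMO of partner A to the LUMO of partner B at B3LYP-D3(BJ)/def2-SVP, 4.9 eV. And which way has charge gone by the transition state? Partner A has given up 0.08 e of charge at the transition state, and partner B has taken up 0.08 e of charge at the transition state.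

Next, look at the whole step from end to end: it carries a reaction energy of -28.6 kcal/mol in free energy (harmonic, 1 M) between the minima at the two ends of the path at ωB97M-V/def2-TZVP//B3LYP-D3(BJ)/def2-SVP in the gas phase. Now split the climb into its parts. The 14.0 kcal/mol of electronic energy to distort partner A, the 4.5 kcal/mol of electronic energy to distort partner B and the electronic interaction energy of -12.0 kcal/mol between them add up to the barrier of 6.5 kcal/mol in electronic energy above the separated molecules at B3LYP-D3(BJ)/def2-SVP in the gas phase. Back in free energy, the calculation arrives at a 19.9 kcal/mol barrier in free energy (harmonic, 1 M) above the complex of the two partners at ωB97M-V/def2-TZVP//B3LYP-D3(BJ)/def2-SVP in the gas phase. The blind forecast of 31.0 kcal/mol for the barrier in free energy (harmonic, 1 M) above the complex of the two partners at ωB97M-V/def2-TZVP//B3LYP-D3(BJ)/def2-SVP in the gas phase lies 11.1 kcal/mol over the calculated value.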